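`CC(=O)[CH:1]=[N+:8]=[N-:4].C[C:3]#[C:5]C1OCCO1`

What barrier and reaction energy does each level of theory give for the step below when all levels use the structures of one optimisation?

The ring of atoms in which the bonds change takes in C1, N8, N4, C5 and C3 of the reaction `CC(=O)[CH:1]=[N+:8]=[N-:4].C[C:3]#[C:5]C1OCCO1>>CC(=O)[C@H:1]1[N:8]=[N:4][C:5](C2OCCO2)=[C:3]1C`. The step drawn here, read from left to right, is a 1,3-dipolar cycloaddition of a diazo compound to an alkyne. C1 carries a hydrogen and the carbonyl group, and it is joined to N8, which is joined to the end nitrogen N4. C3 bears a methyl group, and C5 bears the ring with two oxygens. C1-C3 forms and N4-C5 forms, so these atoms close into the ring of the product. C1-N8 drops to a single bond, and C3-C5 is drawn as a double bond in the product.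

The saddle point and the minima on both sides were optimised at B3LYP-D3(BJ)/def2-SVP in the gas phase. At this saddle point the five reacting atoms form the ring, and the carbonyl group on C1 is s-trans to the C1-N8 bond. Every other level is a single point on those structures. How far does each of them stand from the geometry's own level, and what barrier results?

Energies are given in electronic energy at B3LYP-D3(BJ)/def2-SVP in the gas phase and a barrier is counted from the complex of the two partners, unless something else is named. Going through the levels by name, one functional family after another, the opening two are single points in the family of the geometry's own level. Here with B3LYP-D3(BJ)/def2-SVP as the reference, B3LYP/6-31G(d)//B3LYP-D3(BJ)/def2-SVP gives a barrier, counted from the complex of the two partners, that is 1.1 kcal/mol higher, in electronic energy in the gas phase. Next, with B3LYP-D3(BJ)/def2-SVP as the reference, B3LYP/def2-SVP//B3LYP-D3(BJ)/def2-SVP gives a barrier, counted from the complex of the two partners, that is 2.9 kcal/mol higher, in electronic energy in the gas phase. The following two levels differ from each other in basis set alone. For the one with the same basis set as the geometry's own level, with B3LYP-D3(BJ)/def2-SVP as the reference, PBE0-D3(BJ)/def2-SVP//B3LYP-D3(BJ)/def2-SVP gives a barrier, counted from the complex of the two partners, that is 1.2 kcal/mol lower, in electronic energy in the gas phase. For its partner, with B3LYP-D3(BJ)/def2-SVP as the reference, PBE0-D3(BJ)/def2-TZVP//B3LYP-D3(BJ)/def2-SVP moves the barrier, counted from the complex of the two partners, by no more than 0.9 kcal/mol, in electronic energy in the gas phase: the two values count as about the same. The series closes with a level that has its own functional and basis set: with B3LYP-D3(BJ)/def2-SVP as the reference, ωB97X-D/6-311+G(d,p)//B3LYP-D3(BJ)/def2-SVP gives a barrier, counted from the complex of the two partners, that is 2.6 kcal/mol higher, in electronic energy in the gas phase.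

What, then, are the barriers themselves? Keeping the structures of the saddle point and of the minima on both sides as B3LYP-D3(BJ)/def2-SVP gave them, the barrier in electronic energy above the complex of the two partners in the gas phase is 23.9 kcal/mol at B3LYP-D3(BJ)/def2-SVP, 25.0 kcal/mol at B3LYP/6-31G(d), 26.8 kcal/mol at B3LYP/def2-SVP, 22.7 kcal/mol at PBE0-D3(BJ)/def2-SVP, 23.0 kcal/mol at PBE0-D3(BJ)/def2-TZVP and 26.5 kcal/mol at ωB97X-D/6-311+G(d,p).

Now the reaction energies, taken in the same order of levels. For the structures as optimised, the calculation finds a -38.0 kcal/mol reaction energy between the minima at the two ends of the path, in electronic energy at B3LYP-D3(BJ)/def2-SVP in the gas phase. The opening single point brings a -38.5 kcal/mol reaction energy between the minima at the two ends of the path, in electronic energy at B3LYP/6-31G(d)//B3LYP-D3(BJ)/def2-SVP in the gas phase. Beside it stands a -35.9 kcal/mol reaction energy between the minima at the two ends of the path, in electronic energy at B3LYP/def2-SVP//B3LYP-D3(BJ)/def2-SVP in the gas phase. The next entry is a -47.0 kcal/mol reaction energy between the minima at the two ends of the path, in electronic energy at PBE0-D3(BJ)/def2-SVP//B3LYP-D3(BJ)/def2-SVP in the gas phase. Then comes a -44.4 kcal/mol reaction energy between the minima at the two ends of the path, in electronic energy at PBE0-D3(BJ)/def2-TZVP//B3LYP-D3(BJ)/def2-SVP in the gas phase. The series ends with a -42.8 kcal/mol reaction energy between the minima at the two ends of the path, in electronic energy at ωB97X-D/6-311+G(d,p)//B3LYP-D3(BJ)/def2-SVP in the gas phase.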